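Two bonds have to be made in `COC(=O)[C:8](C(C)=O)=[N+:4]=[N-:5].C/[CH:9]=[CH:3]\C=O>>COC(=O)[C@:8]1(C(C)=O)[N:4]=[N:5][C@@H:3](C=O)[C@H:9]1C`: C8-C9 and N5-C3. Nothing is lost outright. C8-N4 drops to a single bond, and C9-C3 drops to a single bond. C8 carries the ester group and the acetyl group, C3 carries the aldehyde group, and C9 carries the methyl group.

The step drawn here, read from left to right, is a 1,3-dipolar cycloaddition of a diazo compound to an alkene. At the saddle point the reacting atoms form a ring of five atoms: C8, N4, N5, C3 and C9.

That saddle point and the minima on both sides were optimised at B3LYP-D3(BJ)/def2-SVP in gas phase. Every other level that comes up is a single point on those structures. How high does the saddle point stand above the two separate molecules, what is the reaction energy, and how far apart do those numbers lie from one level to the next?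

What follows is electronic energy at B3LYP-D3(BJ)/def2-SVP in the gas phase, with each barrier counted from the separated molecules, wherever nothing else is named. With the structures as optimised, the step faces a barrier that comes to 17.1 kcal/mol above the separated molecules, in electronic energy at B3LYP-D3(BJ)/def2-SVP in the gas phase. For the two sides of the step the calculation has a reaction energy that comes to -13.3 kcal/mol between the separate, relaxed molecules of the two sides, in electronic energy at B3LYP-D3(BJ)/def2-SVP in the gas phase. These two numbers are the reference for each shift that comes next.

What are the two numbers at B3LYP/6-31G(d)? The single point on the saddle point and the minima comes out as a barrier that comes to 26.8 kcal/mol above the separated molecules, in electronic energy at B3LYP/6-31G(d)//B3LYP-D3(BJ)/def2-SVP in the gas phase. Beside it stands a reaction energy that comes to -6.0 kcal/mol between the separate, relaxed molecules of the two sides, in electronic energy at B3LYP/6-31G(d)//B3LYP-D3(BJ)/def2-SVP in the gas phase. Set against B3LYP-D3(BJ)/def2-SVP, B3LYP/6-31G(d)//B3LYP-D3(BJ)/def2-SVP raises the barrier, counted from the separated molecules, by 9.7 kcal/mol; both barriers are in electronic energy in the gas phase.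

Then one basis set is exchanged for another: what does B3LYP-D3(BJ)/def2-TZVP make of the step? The saddle point now carries a barrier that comes to 21.6 kcal/mol above the separated molecules, in electronic energy at B3LYP-D3(BJ)/def2-TZVP//B3LYP-D3(BJ)/def2-SVP in the gas phase. For the two sides there is a reaction energy that comes to -7.7 kcal/mol between the separate, relaxed molecules of the two sides, in electronic energy at B3LYP-D3(BJ)/def2-TZVP//B3LYP-D3(BJ)/def2-SVP in the gas phase. Set against B3LYP-D3(BJ)/def2-SVP, B3LYP-D3(BJ)/def2-TZVP//B3LYP-D3(BJ)/def2-SVP raises the barrier, counted from the separated molecules, by 4.5 kcal/mol; both barriers are in electronic energy in the gas phase.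

Three levels remain, each with a functional of its own. What does the step look like at PBE0-D3(BJ)/def2-TZVP? Here it faces a barrier that comes to 19.9 kcal/mol above the separated molecules, in electronic energy at PBE0-D3(BJ)/def2-TZVP//B3LYP-D3(BJ)/def2-SVP in the gas phase. The two sides show a reaction energy that comes to -17.5 kcal/mol between the separate, relaxed molecules of the two sides, in electronic energy at PBE0-D3(BJ)/def2-TZVP//B3LYP-D3(BJ)/def2-SVP in the gas phase. Set against B3LYP-D3(BJ)/def2-SVP, PBE0-D3(BJ)/def2-TZVP//B3LYP-D3(BJ)/def2-SVP raises the barrier, counted from the separated molecules, by 2.8 kcal/mol; both barriers are in electronic energy in the gas phase.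

What about M06-2X/def2-TZVP? The saddle point there carries a barrier that comes to 24.2 kcal/mol above the separated molecules, in electronic energy at M06-2X/def2-TZVP//B3LYP-D3(BJ)/def2-SVP in the gas phase. Its two sides show a reaction energy that comes to -15.7 kcal/mol between the separate, relaxed molecules of the two sides, in electronic energy at M06-2X/def2-TZVP//B3LYP-D3(BJ)/def2-SVP in the gas phase. Set against B3LYP-D3(BJ)/def2-SVP, M06-2X/def2-TZVP//B3LYP-D3(BJ)/def2-SVP raises the barrier, counted from the separated molecules, by 7.1 kcal/mol; both barriers are in electronic energy in the gas phase.

And ωB97X-D/def2-TZVP, the last of the levels? Its single point brings a barrier that comes to 24.8 kcal/mol above the separated molecules, in electronic energy at ωB97X-D/def2-TZVP//B3LYP-D3(BJ)/def2-SVP in the gas phase. Beside it stands a reaction energy that comes to -16.0 kcal/mol between the separate, relaxed molecules of the two sides, in electronic energy at ωB97X-D/def2-TZVP//B3LYP-D3(BJ)/def2-SVP in the gas phase. Set against B3LYP-D3(BJ)/def2-SVP, ωB97X-D/def2-TZVP//B3LYP-D3(BJ)/def2-SVP raises the barrier, counted from the separated molecules, by 7.7 kcal/mol; both barriers are in electronic energy in the gas phase.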